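`C/[CH:9]=[CH:4]/CO.FC(F)(F)[C:5](=[O:8])[O:3][OH:10]>>C[C@@H:9]1[C@@H:4](CO)[O:10]1.FC(F)(F)[C:5]([OH:8])=[O:3]`

`C/[CH:9]=[CH:4]/CO.C[C:5](=[O:8])[O:3][OH:10]>>C[C@@H:9]1[C@@H:4](CO)[O:10]1.C[C:5]([OH:8])=[O:3]`

The pair shown is made of two reactions of a single class: from left to right as drawn, an epoxidation of an alkene by a peracid (the Prilezhaev reaction) each time.

One change separates the two drawings: the group on C5 is a trifluoromethyl group in the trifluoromethyl member and a methyl group in the methyl member. Left-hand side of each: an alkene with a double bond between C9 and C4, and a peracid, in which C5 carries a double bond to O8 and the chain O3, O10, H10. Right-hand side of each: an epoxide and a carboxylic acid. The epoxide is a three-membered ring with one oxygen. Both members change the same bonds. New on the right are C9-O10 and C4-O10, which close the ring, and H10-O8. Gone are O10-H10 and O10-O3. C9-C4 drops to a single bond, C5-O8 drops to a single bond, and O3-C5 rises to a double bond. Now the changed group. It sits on C5 on both sides, in the peracid on the left and in the acid on the right. C5 is itself an atom whose bonds change, and O3 and O8 are its neighbours. C9 and C4 belong to a separate molecule on both sides.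

What is compared throughout is the electronic reaction energy in the gas phase; the structures of reactants and products were optimised once, at B3LYP-D3(BJ)/def2-SVP, and both levels use them; reaction energies are ranked with their signs, the more negative being the lower, and not ranked at 1.0 kcal/mol or less apart; for both members the reaction energy is taken between the separate, relaxed molecules of the two sides, right-hand side less left-hand side.

For the reaction energy at B3LYP-D3(BJ)/def2-SVP the calculation returns -56.1 kcal/mol for the trifluoromethyl member and -52.5 kcal/mol for the methyl member; the difference comes to 3.6 kcal/mol, and the lower value belongs to the trifluoromethyl member.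

The trifluoromethyl member has a reaction energy of -57.4 kcal/mol at ωB97M-V/def2-TZVP, the methyl member one of -54.0 kcal/mol, so that the trifluoromethyl member lies 3.4 kcal/mol lower.

On paper, the methyl member's reaction forwards and the trifluoromethyl member's backwards add up to an exchange, whose energy is the methyl member's reaction energy less the trifluoromethyl member's.

The trifluoromethyl member's reaction energy shifts by -1.3 kcal/mol between B3LYP-D3(BJ)/def2-SVP and ωB97M-V/def2-TZVP; the methyl member's shifts by -1.5 kcal/mol; that takes the difference from +3.6 kcal/mol to +3.4 kcal/mol: a change of 0.2 kcal/mol.

In this class, where 570 pairs of 412 reactions are counted, a pair's difference changes by a median of 0.2 kcal/mol, against 1.8 kcal/mol for a reaction energy alone, both as sizes; in eight pairs out of ten the change is 0.5 kcal/mol or less; of 314 pairs with a lower member at B3LYP-D3(BJ)/def2-SVP, that member is still the lower at ωB97M-V/def2-TZVP in 289, the other one in none, and the call is too close in 25; this pair is part of that count.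

For one more pair from the class, the difference at B3LYP-D3(BJ)/def2-SVP is kept as the estimate at ωB97M-V/def2-TZVP, with 0.5 kcal/mol either way covering eight cases out of ten; in 289 of the 314 ranked pairs the lower member stays the same; single reaction energies are shifted at least twice as much, 1.8 kcal/mol against 0.2 kcal/mol in the median; what is measured is the change of level, not the error of either level.

The rule, applied to this pair, misses by 0.2 kcal/mol, within the 0.5 kcal/mol allowed; the trifluoromethyl member stays the lower member, at B3LYP-D3(BJ)/def2-SVP and at ωB97M-V/def2-TZVP.

How often such an estimate holds was counted on some computed cases of the class; for further cases it may hold less often.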